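Take the left side of `c1ccc(C[C@H]2C[C@H:6]3[CH:1]=[CH:3][C@@H:2]2[N:7]=[N:4]3)cc1>>c1ccc(C[C@H]2C[CH:6]=[CH:1][CH:3]=[CH:2]2)cc1.[N:4]#[N:7]` and look at what sits on the reacting atoms. C6 and C2 are the two bridgehead carbons of a bicyclic frame, and three bridges of two atoms each join them. One bridge is N4-N7, drawn as a double bond, with N4 on C6 and N7 on C2. The second is the carbon double bond C3-C1. What about the third? It is saturated: a methylene next to C6 and, next to C2, a ring carbon that bears the benzyl group.

Which bonds have to change? Two bonds break, C6-N4 and N7-C2. C6-C1 rises to a double bond, C2-C3 rises to a double bond, and C3-C1 drops to a single bond. N4-N7 ends as the triple bond of dinitrogen. The six-membered carbon ring that remains keeps its benzyl group.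

The step drawn here, read from left to right, is a retro-Diels-Alder loss of dinitrogen from the bicyclic adduct of an azine and an alkene.

The saddle point and the minima on both sides were optimised at B3LYP-D3(BJ)/def2-SVP in the gas phase, and every other level here is a single point on those geometries. Two questions are open. How high is the barrier at each level? And how far does each single point stand from the geometry's own level?

Read every energy as electronic energy at B3LYP-D3(BJ)/def2-SVP in the gas phase unless the sentence names something else, and every barrier as measured from the reactant at its lowest located minimum.

Begin with the geometry's own level, which gives a barrier in electronic energy above the reactant at its lowest located minimum at B3LYP-D3(BJ)/def2-SVP in the gas phase that comes to 7.8 kcal/mol. What do the single points give? The opening one brings a barrier in electronic energy above the reactant at its lowest located minimum at M06-2X/6-31G(d)//B3LYP-D3(BJ)/def2-SVP in the gas phase that comes to 11.2 kcal/mol. Change the basis set and you meet a barrier in electronic energy above the reactant at its lowest located minimum at M06-2X/6-311+G(d,p)//B3LYP-D3(BJ)/def2-SVP in the gas phase that comes to 10.9 kcal/mol. Keep that basis set, take the next name, and you have a barrier in electronic energy above the reactant at its lowest located minimum at ωB97X-D/6-311+G(d,p)//B3LYP-D3(BJ)/def2-SVP in the gas phase that comes to 12.1 kcal/mol. With a different basis set, that name brings a barrier in electronic energy above the reactant at its lowest located minimum at ωB97X-D/def2-TZVP//B3LYP-D3(BJ)/def2-SVP in the gas phase that comes to 12.0 kcal/mol. And the remaining level? There you read a barrier in electronic energy above the reactant at its lowest located minimum at ωB97M-V/def2-TZVP//B3LYP-D3(BJ)/def2-SVP in the gas phase that comes to 11.8 kcal/mol.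

Now the reaction energies, taken in the same order. The geometry's own level gives a reaction energy of -34.2 kcal/mol in electronic energy between the separate, relaxed molecules of the two sides at B3LYP-D3(BJ)/def2-SVP in the gas phase. Next stands a reaction energy of -32.9 kcal/mol in electronic energy between the separate, relaxed molecules of the two sides at M06-2X/6-31G(d)//B3LYP-D3(BJ)/def2-SVP in the gas phase. Beside it you find a reaction energy of -37.5 kcal/mol in electronic energy between the separate, relaxed molecules of the two sides at M06-2X/6-311+G(d,p)//B3LYP-D3(BJ)/def2-SVP in the gas phase. The next pair opens with a reaction energy of -36.1 kcal/mol in electronic energy between the separate, relaxed molecules of the two sides at ωB97X-D/6-311+G(d,p)//B3LYP-D3(BJ)/def2-SVP in the gas phase. It goes on with a reaction energy of -37.8 kcal/mol in electronic energy between the separate, relaxed molecules of the two sides at ωB97X-D/def2-TZVP//B3LYP-D3(BJ)/def2-SVP in the gas phase. The list closes with a reaction energy of -37.4 kcal/mol in electronic energy between the separate, relaxed molecules of the two sides at ωB97M-V/def2-TZVP//B3LYP-D3(BJ)/def2-SVP in the gas phase.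

Back to the barrier, then: how far does each single point stand from the reference? With B3LYP-D3(BJ)/def2-SVP as the reference, M06-2X/6-31G(d)//B3LYP-D3(BJ)/def2-SVP gives a barrier, counted from the reactant at its lowest located minimum, that is 3.4 kcal/mol higher, in electronic energy in the gas phase. Next, with B3LYP-D3(BJ)/def2-SVP as the reference, M06-2X/6-311+G(d,p)//B3LYP-D3(BJ)/def2-SVP gives a barrier, counted from the reactant at its lowest located minimum, that is 3.1 kcal/mol higher, in electronic energy in the gas phase. Then, with B3LYP-D3(BJ)/def2-SVP as the reference, ωB97X-D/6-311+G(d,p)//B3LYP-D3(BJ)/def2-SVP gives a barrier, counted from the reactant at its lowest located minimum, that is 4.3 kcal/mol higher, in electronic energy in the gas phase. After that, with B3LYP-D3(BJ)/def2-SVP as the reference, ωB97X-D/def2-TZVP//B3LYP-D3(BJ)/def2-SVP gives a barrier, counted from the reactant at its lowest located minimum, that is 4.2 kcal/mol higher, in electronic energy in the gas phase. And to close the series, with B3LYP-D3(BJ)/def2-SVP as the reference, ωB97M-V/def2-TZVP//B3LYP-D3(BJ)/def2-SVP gives a barrier, counted from the reactant at its lowest located minimum, that is 4.0 kcal/mol higher, in electronic energy in the gas phase.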